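`C[N-:2][N+:3]#[C:8]C(F)(F)F.C[C:1]#[C:5]CO`

Look at the ring of five atoms in which the bonds change: N2, N3 and C8 from one partner, C1 and C5 from the other. The three-atom partner is `C[N-:2][N+:3]#[C:8]C(F)(F)F`. In it N2 carries a methyl group and the formal negative charge, N3 carries the formal positive charge, and C8 holds the trifluoromethyl group. The two-atom partner is the alkyne `C[C:1]#[C:5]CO`, with a methyl group on C1 and a hydroxymethyl group on C5. The product is `C[n:2]1[n:3][c:8](C(F)(F)F)[c:1](C)[c:5]1CO`, a ring of five atoms as drawn.

What has to happen? Two bonds form. C8-C1 forms between the carbon with the trifluoromethyl group and the carbon with the methyl group. N2-C5 forms between the nitrogen with the methyl group and the carbon with the hydroxymethyl group. As drawn, the triple bonds do not remain triple in the product.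

That leaves you with questions. How long are the two new bonds at the start of the stretch in which the bonds change, and what has been paid in energy there? Where on the path does the transition state lie, and how high? How do the two new bonds stand relative to each other at that point? Does the path pause anywhere on the way?

You need two conventions to read what comes. For the energies, the level is B3LYP-D3(BJ)/def2-SVP in the gas phase and the energies are given in electronic energy, unless something else is named; a barrier is counted from the complex of the two partners. For the bonding, bond orders are Wiberg bond orders in the IAO basis and charges are IAO charges.

Now walk the path from the reactant end, and keep your eyes on the two gaps across which the partners face each other. In the calculation, 2% into the stretch of the path in which the bonds change, the electronic energy at B3LYP-D3(BJ)/def2-SVP in the gas phase stands at 7.6 kcal/mol above the complex of the two partners; C8-C1 is 2.58 Å long (bond order 0.08), N2-C5 is 2.65 Å long (0.06).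

Where is the top? Along this coordinate the transition state lies at 19% of the stretch of the path in which the bonds change. Its height comes out as a barrier of 9.9 kcal/mol in electronic energy above the complex of the two partners at B3LYP-D3(BJ)/def2-SVP in the gas phase. On the same geometries, the second method yields a barrier of 12.2 kcal/mol in electronic energy above the complex of the two partners at ωB97M-V/def2-TZVP//B3LYP-D3(BJ)/def2-SVP in the gas phase.

How is that position to be graded? Here judged by how far the bond changes have come, the transition state is early. And the two new bonds at that point? By the computed bond orders, C8-C1 and N2-C5 are about equally far along at the transition state.

Beyond the top, you can ask of each new bond where its midpoint lies. For the carbon-carbon bond, C8-C1 reaches half of its change at 45% of the stretch of the path in which the bonds change. For the nitrogen-carbon bond, N2-C5 reaches half of its change at 56% of that stretch.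

Is there a resting place in between? As for the form of the profile, the path runs in one stage.

Finally go toward the product end and look once more at the same two distances and at the energy. According to the computed path, 76% into the stretch of the path in which the bonds change, the electronic energy at B3LYP-D3(BJ)/def2-SVP in the gas phase stands at 47.6 kcal/mol below the complex of the two partners; C8-C1 is 1.55 Å long (bond order 1.07), N2-C5 is 1.79 Å long (0.89).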